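How do these two ketenes turn into one four-membered ring, and do the new bonds appear one after the other?

Let us start with what the drawing gives you, and keep it beside you as we go: `O=[C:2]=[CH:5]Br.FC(F)(F)C=[C:4]=[O:7]>>O=[C:2]1[C@H:5](Br)/[C:4](=C/C(F)(F)F)[O:7]1`. In the bromine-bearing ketene, `O=[C:2]=[CH:5]Br`, C5 carries the bromine and a hydrogen. C5 is double-bonded to C2, and C2 has a second double bond to an oxygen. In the other ketene, `[O:7]=[C:4]=CC(F)(F)F`, C4 is the central carbon. It is double-bonded to O7 on one side and to a carbon bearing a hydrogen and the trifluoromethyl group on the other. So the bromine sits directly on a reacting atom, while the trifluoromethyl group sits one carbon away from C4.

Now look at the product, `O=[C:2]1[O:7]/[C:4](=C\C(F)(F)F)[C@H:5]1Br`. It has a four-membered ring. Going round that ring you meet C2, C5, C4 and O7, so each ketene supplies two ring atoms. Two bonds form: C5-C4 and C2-O7. One of them joins two carbons and the other joins a carbon to an oxygen. C5-C2 drops to a single bond. C4-O7 drops to a single bond as well. C2 keeps its carbonyl oxygen outside the ring, and C4 keeps its double bond to the carbon with the trifluoromethyl group.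

The step drawn here, read from left to right, is a [2+2] cycloaddition of two ketenes to a 4-alkylidene beta-lactone (the diketene type).

What could one say from the structures alone? The forecaster reasoned that the trifluoromethyl group would pull electron density away and make C4 a strong acceptor. It reasoned that C5 would be the nucleophilic end of its ketene. The forecaster expected C5 to attack C4 and so to build a zwitterion-like stretch of the path. That stretch should carry negative charge on O7 and positive charge on C2. O7 would swing onto C2 only when the bond to C4 was well developed. The forecaster concluded that C5-C4 would change before C2-O7 and that the path would run in two stages. It judged that the transition state would be central because C5-C4 would be partly formed while C2-O7 would still be long. The forecaster reasoned that the acceptor on the carbon next to C4 would lower the barrier and that the bromine would raise it slightly. It guessed a height for the barrier from that balance.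

Now we walk along the path from the reactant end. What follows is electronic energy at B3LYP-D3(BJ)/def2-SVP in the gas phase wherever nothing else is named, with each barrier counted from the complex of the two partners. By bond order is meant the Wiberg bond order in the IAO basis. Take the two pairs of atoms that must bond, C5-C4 and C2-O7. Where do those atoms stand at our opening point? 24% into the stretch of the path in which the bonds change, the electronic energy at B3LYP-D3(BJ)/def2-SVP in the gas phase stands at 16.6 kcal/mol above the complex of the two partners; C5-C4 is 1.98 Å long (bond order 0.35), C2-O7 is 2.59 Å long (0.06).

Next, where on the path is the saddle point? The transition state lies at 35% of the stretch of the path in which the bonds change. The blind forecast that the transition state would be central does not hold: judged by how far the bond changes have come, the transition state is early. Compare the two pairs of atoms once more at that saddle point: C5-C4 is further along than C2-O7 at the transition state.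

How high is that saddle point? The calculation finds a barrier in electronic energy above the complex of the two partners at B3LYP-D3(BJ)/def2-SVP in the gas phase that comes to 18.5 kcal/mol. Beside it stands a barrier in electronic energy above the complex of the two partners at ωB97M-V/def2-TZVP//B3LYP-D3(BJ)/def2-SVP in the gas phase that comes to 18.9 kcal/mol. As for the height, the blind forecast of 21.0 kcal/mol for the barrier in electronic energy above the complex of the two partners at B3LYP-D3(BJ)/def2-SVP in the gas phase was 2.5 kcal/mol too high.

Now take your original question about the timing of the two new bonds. C5-C4 reaches half of its change at 32% of the stretch of the path in which the bonds change. C2-O7 reaches half of its change at 69% of that stretch. The blind forecast that C5-C4 would change before C2-O7 along the path holds: along the path C2-O7 lags behind C5-C4.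

How many stages does the path have? The forecast that the path would run in two stages does not hold: the path runs in one stage.

Finally, look again at the same two pairs of atoms near the close of the stretch. 98% into the stretch of the path in which the bonds change, the electronic energy at B3LYP-D3(BJ)/def2-SVP in the gas phase stands at 11.6 kcal/mol below the complex of the two partners; C5-C4 is 1.51 Å long (bond order 0.97), C2-O7 is 1.45 Å long (0.89). At 98% of that stretch the path is not yet at its end: the energy there lies 13.0 kcal/mol above the minimum at the product end of the path. The calculation arrives at a reaction energy of -24.6 kcal/mol in electronic energy between the minima at the two ends of the path at B3LYP-D3(BJ)/def2-SVP in the gas phase.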